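The forecaster thought first of the five-membered ring and of the two bonds across it. The drawing in question is `CC(=O)OC[C@@H](C)[c:9]1[n:3][s:4][c:6](=O)[o:5]1>>CC(=O)OC[C@@H](C)[C:9]#[N+:3][S-:4].O=[C:6]=[O:5]`. As drawn, from left to right, this step is a loss of carbon dioxide from a 1,3,4-oxathiazol-2-one to a nitrile sulfide. What can be read off it before any calculation? The ring holds five atoms: C9, N3, S4, C6 and O5. C6 carries a carbonyl oxygen. C9 carries the side chain, a stereogenic carbon with a methyl group and a methylene that bears the acetate ester. Two bonds break, C9-O5 and S4-C6. C6 and O5 leave with the carbonyl oxygen as carbon dioxide, while C9, N3 and S4 stay on the side chain. On the right, C9 and N3 are drawn with a triple bond, N3 with a positive formal charge and S4 with a negative one.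

How high should the climb be? The forecaster reasoned that the ring's stabilisation and two bonds would be sacrificed before the new carbon-nitrogen triple bond and the carbon-oxygen double bonds paid them back. It thought the side chain on C9 would behave like a plain alkyl group. It guessed a figure for the barrier from these two thoughts.

And how far should each bond stretch? The forecaster judged S4-C6 the longer and weaker of the two bonds. It reasoned that sulfur could accommodate the developing negative charge. It expected S4-C6 to be the more advanced bond. The forecaster expected C9-O5 to lag as a shorter and stronger bond, mistakenly crediting it with partial conjugation to the nitrogen lone pair (that pair lies in the ring plane, and the conjugation comes from a lone pair on O5). The forecaster guessed a length for each bond from this contrast. The forecaster pictured a transition state in the middle of the path, with both bonds clearly breaking and neither at product separation.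

Now the calculation, and the plainest question goes to it before any other: how long are the two breaking bonds before anything happens? The computed reactant has C9-O5 at 1.36 Å at the reactant end of the path and S4-C6 at 1.79 Å. How far has the oxygen side stretched at the top of the path? The optimised structure has C9-O5 at 2.03 Å at the transition state. The forecast of 1.95 Å for C9-O5 came out 0.08 Å too short, which counts as a hit. The sulfur side needs the same question, and the computed geometry has S4-C6 at 2.25 Å. The forecast of 2.40 Å for S4-C6 came out 0.15 Å too long, which counts as a hit.

Lengths say nothing about cost, and for cost an energy scale has to be agreed. Unless something else is named, an energy here is an electronic energy at ωB97M-V/def2-TZVP on geometries from B3LYP-D3(BJ)/def2-SVP in the gas phase, and a barrier is counted from the reactant at its lowest located minimum. What separates the two sides of the drawing? They differ by a 23.8 kcal/mol reaction energy in electronic energy between the separate, relaxed molecules of the two sides at ωB97M-V/def2-TZVP//B3LYP-D3(BJ)/def2-SVP in the gas phase. And how high is the pass between them? The climb comes out as a barrier of 42.1 kcal/mol in electronic energy above the reactant at its lowest located minimum at ωB97M-V/def2-TZVP//B3LYP-D3(BJ)/def2-SVP in the gas phase. The blind forecast of 33.0 kcal/mol for the barrier in electronic energy above the reactant at its lowest located minimum at ωB97M-V/def2-TZVP//B3LYP-D3(BJ)/def2-SVP in the gas phase came out 9.1 kcal/mol too low.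

One question remains: where on the path does the transition state stand? Answering it takes a measure that runs from one side of the drawing to the other. By bond order is meant the Wiberg bond order in the IAO basis, by charge the IAO charge, at B3LYP-D3(BJ)/def2-SVP. The two breaking bonds show C9-O5 with a bond order of 0.27 at the transition state and S4-C6 with a bond order of 0.49. Against them stand C9-N3 with a bond order of 2.28 and C6-O5 with a bond order of 1.56. What of the charges on the departing unit? The two ring atoms bound for carbon dioxide carry 0.37 e on C6 at the reactant end of the path and -0.29 e on O5. Those same atoms then carry 0.53 e on C6 at the transition state and -0.43 e on O5.

Does the path pause anywhere on its way? Along the path the bonds change in one stage. How far has each breaking bond come? C9-O5 has covered 75% of the way to its product bond order at the transition state. S4-C6 has covered 53% of the way to its product bond order. At the transition state, S4-C6 is less advanced than C9-O5. The blind forecast that S4-C6 would be the more advanced bond does not hold. On average the two breaking bonds stand at 64% of their change in bond order at the transition state. The same structure has a synchronicity of 0.83 at the transition state. The blind forecast that the transition state would be central does not hold: the saddle point is late.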